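Given the step `CO[C:4](=O)[C@:6]1(C)[CH:7]=[CH:1][C:3](COC(C)=O)=[CH:8]1>>CO[C:4](=O)[C@@H:8]1[C:6](C)=[CH:7][CH:1]=[C:3]1COC(C)=O`, which bonds change along its path, where does the transition state lie, and how high is the barrier?

The ring in both structures has five atoms. On the left, C6 is the saturated ring carbon, and it carries a methyl group and the ester carbon C4. Next to it stand C7 and C8, each bearing one hydrogen. C8 is doubly bonded to C3, which carries the acetoxymethyl group, and C7 is doubly bonded to C1. On the right, the ester group sits on C8, which still bears its hydrogen, and the methyl group stays on C6. So C4-C6 breaks and C4-C8 forms in the same step. C6-C7 rises to a double bond, C3-C1 rises to a double bond, C8-C3 drops to a single bond and C1-C7 drops to a single bond.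

The step drawn here, read from left to right, is a [1,5]-sigmatropic shift of an acyl group around a cyclopentadiene ring.

From these structures, the migrating group should matter most. The forecaster reasoned that a carbonyl carbon would migrate more easily than a simple alkyl group. It argued that the carbonyl pi system would overlap with the pentadienyl fragment at the transition state. The forecaster expected a barrier clearly lower than for a methyl shift. The forecaster pictured C4 bridging C6 and C8 at the transition state. It concluded that C4-C6 and C4-C8 would change together, with no intermediate. The path should run in one stage, and the transition state should lie roughly midway.

Now the path. Unless something else is named, an energy here is an electronic energy at B3LYP-D3(BJ)/def2-SVP in the gas phase, and a barrier is counted from the minimum at the reactant end of the path. By bond order is meant the Wiberg bond order in the IAO basis, by charge the IAO charge. The atoms to watch are C4, C6 and C8: at 2% of the stretch of the path in which the bonds change the electronic energy at B3LYP-D3(BJ)/def2-SVP in the gas phase is 3.9 kcal/mol above the minimum at the reactant end of the path, with C4-C8 at 2.25 Å (bond order 0.06), C4-C6 at 1.57 Å (0.86).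

Where does the transition state lie? The transition state lies at 54% of the stretch of the path in which the bonds change. The blind forecast that the transition state would be central holds: judged by how far the bond changes have come at the transition state, 49% on average (under 40% early, over 60% late), the transition state is central; the per cent of the stretch says where it lies on the way, which is another measure. The blind forecast that the path would run in one stage holds: the path runs in one stage.

And do the two bonds on C4 change together or one after the other? C4-C8 reaches half of its change at 57% of the stretch of the path in which the bonds change, and C4-C6 reaches half of its change at 53% of that stretch. The blind forecast that the two bonds would change together along the path is left without a verdict here.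

How high is the climb to the transition state? The calculation gives a 26.5 kcal/mol barrier in electronic energy above the minimum at the reactant end of the path at ωB97M-V/def2-TZVP//B3LYP-D3(BJ)/def2-SVP in the gas phase. Beside it stands a 22.5 kcal/mol barrier in electronic energy above the minimum at the reactant end of the path at B3LYP-D3(BJ)/def2-SVP in the gas phase. The blind forecast of 25.0 kcal/mol for the barrier in electronic energy above the minimum at the reactant end of the path at B3LYP-D3(BJ)/def2-SVP in the gas phase was 2.5 kcal/mol too high.

Beyond the transition state, C8 is the atom to read: at 99% of the stretch of the path in which the bonds change the electronic energy at B3LYP-D3(BJ)/def2-SVP in the gas phase is 1.0 kcal/mol above the minimum at the reactant end of the path, with C4-C8 at 1.55 Å (bond order 0.88), C4-C6 at 2.27 Å (0.06). At 99% of that stretch the path is not yet at its end: the energy there lies 9.1 kcal/mol above the minimum at the product end of the path. The step shows a -8.1 kcal/mol reaction energy in electronic energy between the minima at the two ends of the path at B3LYP-D3(BJ)/def2-SVP in the gas phase.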